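Let us begin with the drawing. Here is the step with its atoms labelled: `O=[N+]([O-])[C:6](CCCC/[CH:9]=[CH:8]/[CH:3]=[CH2:7])=[CH2:1]>>O=[N+]([O-])[C@:6]12CCCC[C@H:9]1[CH:8]=[CH:3][CH2:7][CH2:1]2`. Start at C6. This carbon carries the nitro group, with its positively charged nitrogen and its negatively charged oxygen, and it is doubly bonded to C1, a methylene end. What else does C6 hold? A chain of four methylene groups, and that chain runs to C9. Now walk on from C9. It is doubly bonded to C8, C8 is singly bonded to C3, and C3 is doubly bonded to C7, a second methylene end. You will notice that all the reacting atoms belong to one molecule, `C=C/C=C/CCCCC(=C)[N+](=O)[O-]`, and that the nitro group stands directly on one of them.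

Now compare the product, `O=[N+]([O-])[C@@:6]12[CH2:1][CH2:7][CH:3]=[CH:8][C@@H:9]1CCCC2`. Two bonds form, C7-C1 and C9-C6. C3-C8 rises to a double bond, while C7-C3, C8-C9 and C1-C6 each drop to a single bond. Nothing leaves the molecule, and the nitro group stays on C6. The product has two six-membered rings that share one bond.

The step drawn here, read from left to right, is an intramolecular Diels-Alder reaction.

What is still open? Where on the path does the transition state lie? How high is the barrier? Do the two new bonds change together or one after the other? And how much energy separates the two ends of the path?

You need two conventions for the walk along the path. Barriers are counted from the minimum at the reactant end of the path; unless something else is named they are given in electronic energy, in the gas phase, at B3LYP-D3(BJ)/def2-SVP. By bond order is meant the Wiberg bond order in the IAO basis.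

Look at the two pairs of carbons that have to join, C7 with C1 and C9 with C6. At 4% of the stretch of the path in which the bonds change the electronic energy at B3LYP-D3(BJ)/def2-SVP in the gas phase is 5.1 kcal/mol above the minimum at the reactant end of the path, with C7-C1 at 2.68 Å (bond order 0.08), C9-C6 at 2.81 Å (0.04).

Next, look for the highest point of the path. Where does it lie? The transition state lies at 39% of the stretch of the path in which the bonds change, and judged by how far the bond changes have come, the transition state is early.

How high is that point? The calculation gives a barrier in electronic energy above the minimum at the reactant end of the path at B3LYP-D3(BJ)/def2-SVP in the gas phase that comes to 10.5 kcal/mol. Beside it stands a barrier in electronic energy above the minimum at the reactant end of the path at ωB97M-V/def2-TZVP//B3LYP-D3(BJ)/def2-SVP in the gas phase that comes to 16.2 kcal/mol.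

Now turn to the two new bonds. Do they change together or one after the other? In the calculation, the path runs in one stage. Which of the two has come further at the saddle point? C7-C1 is further along than C9-C6 at the transition state. Take each new bond on its own: C7-C1 is half changed at 46% of the stretch of the path in which the bonds change, and C9-C6 is half changed at 62% of that stretch.

Return now to the saddle point and read the same two pairs of carbons there. At 39% of the stretch of the path in which the bonds change the electronic energy at B3LYP-D3(BJ)/def2-SVP in the gas phase is 10.5 kcal/mol above the minimum at the reactant end of the path, with C7-C1 at 2.17 Å (bond order 0.38), C9-C6 at 2.51 Å (0.19). At 39% of that stretch the path is not yet at its end: the energy there lies 52.5 kcal/mol above the minimum at the product end of the path. The step has a reaction energy of -42.0 kcal/mol in electronic energy between the minima at the two ends of the path at B3LYP-D3(BJ)/def2-SVP in the gas phase.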